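The forecaster thought first of the six-membered ring in one of the two structures.

The step as drawn is `O=c1o[cH:3][c:8](-c2ccccc2)[cH:9][cH:7]1.OC[C:2]#[CH:4]>>O=C1O[C@@H:3]2[C:8](c3ccccc3)=[CH:9][C@H:7]1[C:2](CO)=[CH:4]2`. The step drawn here, read from left to right, is a Diels-Alder reaction of a 2-pyrone with an alkyne. Partner A is `O=c1[cH:7][cH:9][c:8](-c2ccccc2)[cH:3]o1`, which bears C3, C7, C8 and C9, and partner B is `[CH:4]#[C:2]CO`, which bears C2 and C4.

Which bonds must form? C7-C2 and C3-C4 are the two new bonds. C3 stands next to the ring oxygen, C7 stands next to the carbonyl carbon, and C8 carries the phenyl group. In the other molecule C2 carries the hydroxymethyl group and C4 is the unsubstituted end of the triple bond. In the product three two-atom bridges join C3 and C7: the ester group, the pair C8 and C9, and the pair C4 and C2.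

How high should the barrier be? The forecaster reasoned that the ring would pay for its lost conjugation. It reasoned that an alkyne should react less readily than a comparable alkene. It expected no strong electronic help from the hydroxymethyl group. The forecaster concluded that the barrier would stand above that of a plain diene with an alkyne.

What of the two forming bonds? The forecaster expected the bond from C3 to the unsubstituted end C4 to be the shorter one. It reasoned that C7-C2 should stay longer at the carbon bearing the hydroxymethyl group, where the electronic match would be poor.

And the place of the transition state on the path? The forecaster reasoned that the two new sigma bonds would only partly offset the lost conjugation. It expected the transition state to sit midway along the path.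

Now the calculation. Energies are given in electronic energy at PBE0-D3(BJ)/def2-TZVP//B3LYP-D3(BJ)/def2-SVP in the gas phase, unless something else is named, and a barrier is counted from the separated molecules. The computed step has a barrier in electronic energy above the separated molecules at PBE0-D3(BJ)/def2-TZVP//B3LYP-D3(BJ)/def2-SVP in the gas phase that comes to 14.8 kcal/mol. The blind forecast of 25.0 kcal/mol for the barrier in electronic energy above the separated molecules at PBE0-D3(BJ)/def2-TZVP//B3LYP-D3(BJ)/def2-SVP in the gas phase was 10.2 kcal/mol too high.

How do the two sides of the step compare in energy? The calculation assigns them a reaction energy in electronic energy between the separate, relaxed molecules of the two sides at PBE0-D3(BJ)/def2-TZVP//B3LYP-D3(BJ)/def2-SVP in the gas phase that comes to -46.6 kcal/mol. At this level the guess that the two new sigma bonds would only partly offset the lost conjugation does not hold: the step is downhill.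

Which frontier orbitals lie nearest each other? Partner A has the HOMO of partner A at -6.4 eV at B3LYP-D3(BJ)/def2-SVP and the LUMO of partner A at -1.9 eV at B3LYP-D3(BJ)/def2-SVP. Partner B has the HOMO of partner B at -7.5 eV at B3LYP-D3(BJ)/def2-SVP and the LUMO of partner B at 0.4 eV at B3LYP-D3(BJ)/def2-SVP. The gap from the HOMO of partner A to the LUMO of partner B at B3LYP-D3(BJ)/def2-SVP, 6.8 eV, is larger than the gap from the HOMO of partner B to the LUMO of partner A at B3LYP-D3(BJ)/def2-SVP, 5.5 eV.

Does the path pass through an intermediate? The path runs in one stage.

How long are the forming bonds at the transition state? The optimised structure has C7-C2 at 2.39 Å at the transition state. The forecast of 2.35 Å for C7-C2 was 0.04 Å too short, which counts as a hit. The same structure has C3-C4 at 2.09 Å. The forecast of 2.15 Å for C3-C4 was 0.06 Å too long, which counts as a hit. For scale, the calculation has C7-C2 at 1.53 Å at the product end of the path and C3-C4 at 1.52 Å.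

By bond order is meant the Wiberg bond order in the IAO basis, by charge the IAO charge, at B3LYP-D3(BJ)/def2-SVP. How far have the bonds come at the transition state? The forming bonds carry a bond order of 0.25 for C7-C2 at the transition state and a bond order of 0.40 for C3-C4. Around the ring of partner A stand a bond order of 1.39 for C9-C8, a bond order of 1.44 for C7-C9 and a bond order of 1.30 for C8-C3. The triple bond of partner B has a bond order of 2.43 for C2-C4. C7-C2 stands at 26% of its change in bond order, and C3-C4 stands at 40% of its change in bond order. On average the two forming bonds stand at 33% of their change in bond order. The blind forecast that the transition state would be central does not hold: the transition state is early.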